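A: Start with what sits on the reacting atoms in `C[N+:7]([B-:2](F)(F)[CH2:6][C:3](C1CCC1)=[CH2:1])=[CH2:9]>>C[N:7]([B:2](F)F)[CH2:9][CH2:1][C:3](C1CCC1)=[CH2:6]`. B2 bears two fluorines, the methylene carbon C6 and the nitrogen N7. N7 bears a methyl group and stands double-bonded to the methylene carbon C9. In the left-hand structure B2 carries the formal negative charge and N7 the formal positive charge.

B: Name what lies beyond C6.

A: C6 is joined to C3, which carries a cyclobutyl group and stands double-bonded to the terminal methylene carbon C1.

B: Now the bonds that the drawing demands.

A: C1-C9 forms and C6-B2 breaks. C3-C6 rises to a double bond, C1-C3 drops to a single bond, and N7-C9 drops to a single bond.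

B: Read me the right-hand structure.

A: N7 keeps its methyl group and stays on B2, which keeps both fluorines. C9 now links N7 to C1, and C3 still carries the cyclobutyl group, with its double bond now to C6. Both formal charges are gone.

B: Trace the ring of the reacting atoms.

A: Going round, C1, C3, C6, B2, N7 and C9 make a ring of six, closed by C1-C9. At the transition state its shape is a chair. As drawn, from left to right, this step is a transfer of the allyl group from boron to the imine carbon within the adduct of an allylborane with an imine, over a ring of six, giving an aminoborane.

B: Now the path.

A: The path runs in one stage. Energies are given in electronic energy at B3LYP-D3(BJ)/def2-SVP in the gas phase and a barrier is counted from the minimum at the reactant end of the path, unless something else is named. The bond orders are of Wiberg's kind, in the IAO basis. Look at C1-C9 and C6-B2. 2% of the way along the stretch of the path in which the bonds change, the electronic energy at B3LYP-D3(BJ)/def2-SVP in the gas phase lies 1.0 kcal/mol above the minimum at the reactant end of the path; C1-C9 measures 2.64 Å (bond order 0.12), C6-B2 measures 1.67 Å (0.80).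

B: Where does the transition state lie?

A: 34% of the stretch of the path in which the bonds change lies before the transition state.

B: And how far have the two changing bonds gone there?

A: At the transition state the two forming and breaking bonds stand, on average, at 33% of their change in bond order; under 40% counts as early and over 60% as late, so it is early; the per cent of the stretch measures something else, the place on the way.

B: Give me the height of that climb.

A: The climb is a 4.0 kcal/mol barrier in electronic energy above the minimum at the reactant end of the path at B3LYP-D3(BJ)/def2-SVP in the gas phase. Beside it stands a 7.1 kcal/mol barrier in electronic energy above the minimum at the reactant end of the path at ωB97M-V/def2-TZVP//B3LYP-D3(BJ)/def2-SVP in the gas phase.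

B: Follow the two bonds on beyond the saddle point.

A: Look once more at C1-C9 and C6-B2. 98% of the way along the stretch of the path in which the bonds change, the electronic energy at B3LYP-D3(BJ)/def2-SVP in the gas phase lies 18.6 kcal/mol below the minimum at the reactant end of the path; C1-C9 measures 1.56 Å (bond order 0.96), C6-B2 measures 2.61 Å (0.07). From the point at 98% of that stretch the energy has 5.1 kcal/mol yet to fall to the minimum at the product end of the path. The step as a whole has a -23.7 kcal/mol reaction energy in electronic energy between the minima at the two ends of the path at B3LYP-D3(BJ)/def2-SVP in the gas phase.

B: Do C1-C9 and C6-B2 change together or one after the other?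

A: Along the path C6-B2 lags behind C1-C9.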